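A: The forecaster saw the structures, the bonds that change, the level and the medium. It saw no number of the calculation: no energy, no length, no bond order.

B: Then show me what it saw.

A: `Clc1ccccc1[SiH2:8][CH2:9][C:3]#[N:2]>>Clc1ccccc1[SiH2:8][N:2]=[C:3]=[CH2:9]`. As drawn, from left to right, this step is a 1,3 shift of silicon from carbon to nitrogen in alpha-silyl nitriles.

B: What can be read off the drawing alone?

A: On the left, Si8 carries the chlorophenyl ring, two hydrogens and C9. C9 is joined to C3, and C3 is joined to N2 by a triple bond. On the right, Si8 sits on N2, C9 is a methylene end, and C3 stands between two double bonds. So Si8-C9 breaks, Si8-N2 forms, and C9-C3 rises to a double bond. Nothing leaves the molecule: the same atoms stand on both sides.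

B: How did the forecaster picture the move?

A: The forecaster pictured silicon bridging C9 and N2 in a single concerted shift. The forecaster expected silicon to take up a trigonal-bipyramidal shape with the departing carbon and the arriving nitrogen in the apical positions. The forecaster reasoned that such a shift would be forbidding for a hydrogen or alkyl group, and it thought silicon's tolerance of hypercoordination would make the shift accessible here.

B: And the height of the barrier?

A: The forecaster reasoned that the ortho-chlorophenyl group should make silicon more electrophilic and slightly ease attack by the nitrogen lone pair. The forecaster judged the cyano nitrogen a weak nucleophile, and it expected this to keep the barrier from falling away. The forecaster inferred its figure for the barrier from these two opposing effects.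

B: And the geometry of the saddle point?

A: The forecaster expected Si8-C9 to be stretched there. The forecaster expected Si8-N2 to stand partway to its final length. The forecaster assumed both bonds would be partly made and partly broken to a comparable degree, so it judged the position central.

B: What does the calculation have for the bond that breaks?

A: The optimised structures have an Si8-C9 distance of 1.92 Å at the reactant end of the path and an Si8-C9 distance of 2.41 Å at the transition state. The forecast of 2.28 Å for Si8-C9 came out 0.13 Å too short, which counts as a hit.

B: And the bond that forms?

A: Here the calculation has an Si8-N2 distance of 1.76 Å at the product end of the path and an Si8-N2 distance of 2.26 Å at the transition state. The forecast of 2.05 Å for Si8-N2 came out 0.21 Å too short. For the next question, bond orders are Wiberg bond orders in the IAO basis and charges are IAO charges, at B3LYP-D3(BJ)/def2-SVP.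

B: How far has each of the two bonds come at the saddle point?

A: The structure carries an Si8-N2 bond order of 0.21 at the transition state and an Si8-C9 bond order of 0.25. The two bonds on C3 stand at a C9-C3 bond order of 1.31 and a C3-N2 bond order of 2.32. Si8-N2 stands at 23% of its change in bond order, and Si8-C9 stands at 74% of its change in bond order. By this measure, breaking runs further ahead of making than the forecaster assumed. The two forming and breaking bonds have made 48% of their change in bond order on average, alongside a synchronicity of 0.48 at the transition state. The blind forecast that the transition state would be central holds: the saddle point is central.

B: What about the energies?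

A: For those, the level is ωB97X-D/def2-SVP//B3LYP-D3(BJ)/def2-SVP in the gas phase, the energies are given in electronic energy and a barrier is counted from the minimum at the reactant end of the path, unless something else is named. The step carries a 10.2 kcal/mol reaction energy between the minima at the two ends of the path, in electronic energy at ωB97X-D/def2-SVP//B3LYP-D3(BJ)/def2-SVP in the gas phase.

B: Does a continuum medium touch the climb?

A: Going from the gas phase to the SMD (solvation model based on density) continuum model of toluene at B3LYP-D3(BJ)/def2-SVP, in electronic energy, raises the barrier, counted from the reactant at its lowest located minimum, by 1.1 kcal/mol. Next, going from the gas phase to the SMD (solvation model based on density) continuum model of acetonitrile at B3LYP-D3(BJ)/def2-SVP, in electronic energy, raises the barrier, counted from the reactant at its lowest located minimum, by 2.1 kcal/mol.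

B: And the barrier itself?

A: Level after level on the same structures (the saddle point and the minima on both sides, from B3LYP-D3(BJ)/def2-SVP), the barrier in electronic energy above the minimum at the reactant end of the path in the gas phase reads 57.2 kcal/mol at B3LYP-D3(BJ)/def2-SVP, 56.3 kcal/mol at B3LYP-D3(BJ)/6-31G(d), 56.2 kcal/mol at M06-2X/6-31G(d), 52.5 kcal/mol at PBE0-D3(BJ)/def2-TZVP and 59.7 kcal/mol at ωB97X-D/def2-SVP. The blind forecast of 31.0 kcal/mol for the barrier in electronic energy above the minimum at the reactant end of the path at ωB97X-D/def2-SVP//B3LYP-D3(BJ)/def2-SVP in the gas phase came out 28.7 kcal/mol too low.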